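In `CC[N:9]=[N+:5]=[N-:8].CC(C)/[CH:7]=[CH:3]/C>>CC[N:9]1[N:5]=[N:8][C@H:7](C(C)C)[C@H:3]1C`, an ethyl group sits on N9 at one end of the azide, and N8 at the other end carries no group. On the alkene, an isopropyl group sits on C7 and a methyl group sits on C3, and each of these two carbons keeps one hydrogen. N9-C3 and N8-C7 are the two new bonds, and they close a five-membered ring of N9, N5, N8, C7 and C3. C3-C7 drops to a single bond, and so does N9-N5. As drawn, from left to right, this step is a 1,3-dipolar cycloaddition of an azide to an alkene.

How hard should this step be, judged from the structures alone? The forecaster reasoned that neither partner was activated, since the alkene carried only alkyl groups. The forecaster expected the azide to meet substituents at both alkene carbons, and the isopropyl group next to C7 should cost the most. The forecaster reasoned that trading a carbon-carbon pi bond and a nitrogen-nitrogen pi bond for two sigma bonds would be strongly favourable. Loss of substitution on the alkene should trim that gain somewhat, but the step should remain clearly downhill.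

How high is the climb, then? Here the level is ωB97M-V/def2-TZVP//B3LYP-D3(BJ)/def2-SVP in the gas phase, energies are told in electronic energy and a barrier is measured from the separated molecules, save where something else is named. The calculation gives a 21.6 kcal/mol barrier in electronic energy above the separated molecules at ωB97M-V/def2-TZVP//B3LYP-D3(BJ)/def2-SVP in the gas phase. The blind forecast of 25.0 kcal/mol for the barrier in electronic energy above the separated molecules at ωB97M-V/def2-TZVP//B3LYP-D3(BJ)/def2-SVP in the gas phase came out 3.4 kcal/mol too high.

What becomes of this barrier in other kinds of energy? Zero-point energy is the next term, and with it the saddle point stands at a 22.7 kcal/mol barrier in electronic energy with zero-point energy above the separated molecules at ωB97M-V/def2-TZVP//B3LYP-D3(BJ)/def2-SVP in the gas phase. Enthalpy brings a 22.1 kcal/mol barrier in enthalpy above the separated molecules at ωB97M-V/def2-TZVP//B3LYP-D3(BJ)/def2-SVP in the gas phase. Free energy comes next, with a 35.6 kcal/mol barrier in free energy (harmonic, 1 atm) above the separated molecules at ωB97M-V/def2-TZVP//B3LYP-D3(BJ)/def2-SVP in the gas phase. Treating the low modes after Grimme gives a 36.2 kcal/mol barrier in free energy (low modes after Grimme, 1 atm) above the separated molecules at ωB97M-V/def2-TZVP//B3LYP-D3(BJ)/def2-SVP in the gas phase.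

The standard state of a free energy for dissolved molecules fixes the concentration at which each species is counted, a set molarity in place of a set gas pressure. On that footing the harmonic treatment gives a 33.7 kcal/mol barrier in free energy (harmonic, 1 M) above the separated molecules at ωB97M-V/def2-TZVP//B3LYP-D3(BJ)/def2-SVP in the gas phase. The Grimme treatment gives a 34.3 kcal/mol barrier in free energy (low modes after Grimme, 1 M) above the separated molecules at ωB97M-V/def2-TZVP//B3LYP-D3(BJ)/def2-SVP in the gas phase. At the level of the geometries, the barrier, counted from the separated molecules, rises by 14.0 kcal/mol when free energy (harmonic, 1 atm) takes the place of electronic energy at B3LYP-D3(BJ)/def2-SVP in the gas phase.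

What does the method do to the electronic barrier? One set of structures, the saddle point and the minima on both sides as optimised at B3LYP-D3(BJ)/def2-SVP, gives a barrier in electronic energy above the separated molecules in the gas phase of 14.9 kcal/mol at B3LYP-D3(BJ)/def2-SVP, 22.3 kcal/mol at B3LYP/6-31G(d), 14.2 kcal/mol at B3LYP-D3(BJ)/6-31G(d) and 21.6 kcal/mol at ωB97M-V/def2-TZVP. Against the geometry's own level, going from B3LYP-D3(BJ)/def2-SVP to B3LYP/6-31G(d)//B3LYP-D3(BJ)/def2-SVP, in electronic energy in the gas phase, raises the barrier, counted from the separated molecules, by 7.4 kcal/mol. In the dispersion-corrected case, going from B3LYP-D3(BJ)/def2-SVP to B3LYP-D3(BJ)/6-31G(d)//B3LYP-D3(BJ)/def2-SVP, in electronic energy in the gas phase, moves the barrier, counted from the separated molecules, by 0.7 kcal/mol: the two values count as about the same.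

And the medium? Going from the gas phase to a conductor-like polarizable continuum model of acetonitrile at B3LYP-D3(BJ)/def2-SVP, in electronic energy, raises the barrier, counted from the separated molecules, by 1.3 kcal/mol. With the second model, going from the gas phase to the SMD (solvation model based on density) continuum model of acetonitrile at B3LYP-D3(BJ)/def2-SVP, in electronic energy, moves the barrier, counted from the separated molecules, by 0.3 kcal/mol: the two values count as about the same. In turn, going from the gas phase to a conductor-like polarizable continuum model of toluene at B3LYP-D3(BJ)/def2-SVP, in electronic energy, moves the barrier, counted from the separated molecules, by 0.8 kcal/mol: the two values count as about the same. Finally, going from the gas phase to the SMD (solvation model based on density) continuum model of toluene at B3LYP-D3(BJ)/def2-SVP, in electronic energy, moves the barrier, counted from the separated molecules, by 0.2 kcal/mol: the two values count as about the same.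

Where does the step lead? The step has a -29.4 kcal/mol reaction energy in electronic energy between the minima at the two ends of the path at ωB97M-V/def2-TZVP//B3LYP-D3(BJ)/def2-SVP in the gas phase. It shows a -25.3 kcal/mol reaction energy in electronic energy between the minima at the two ends of the path at B3LYP-D3(BJ)/def2-SVP in the gas phase. It also has a -32.9 kcal/mol reaction energy in electronic energy between the separate, relaxed molecules of the two sides at ωB97M-V/def2-TZVP//B3LYP-D3(BJ)/def2-SVP in the gas phase. The blind forecast of -27.0 kcal/mol for the reaction energy in electronic energy between the separate, relaxed molecules of the two sides at ωB97M-V/def2-TZVP//B3LYP-D3(BJ)/def2-SVP in the gas phase came out 5.9 kcal/mol too high.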